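`C[N+:5]([C-:3](C1CCC1)[CH:7]=[CH2:4])=[CH2:9]>>C[N:5]1[C:3](C2CCC2)=[CH:7][CH2:4][CH2:9]1`

`C[N+:5]([C-:3](c1ccccc1F)[CH:7]=[CH2:4])=[CH2:9]>>C[N:5]1[C:3](c2ccccc2F)=[CH:7][CH2:4][CH2:9]1`

The pair shown is made of two reactions of a single class: each time, from left to right as drawn, a 1,5-electrocyclisation of a C-vinyl azomethine ylide.

One swap between the two structures: the cyclobutyl member has a cyclobutyl group on C3, and the 2-fluorophenyl member has a 2-fluorophenyl group on C3. The drawings share everything else, so the atoms get written down once for both.

Left-hand side: an open chain running C9, N5, C3, C7, C4, with a formal positive charge on N5 and a formal negative charge on C3. C9 and C4 are the two methylene ends of that chain.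

Right-hand side: a neutral five-membered ring. Its ring atoms are N5, C3, C7, C4 and C9.

C9-C4 is the new bond, absent on the left, and it closes the ring. C3-C7 rises to a double bond. N5-C9 drops to a single bond. C7-C4 drops to a single bond as well. Both formal charges are gone.

Where the swapped group sits: on C3 on both sides, so directly on an atom whose bonds change. It hangs off the chain on the left and off the ring on the right. The new bond C9-C4 lies further off, with N5 between C3 and C9, and C7 between C3 and C4.

The level B3LYP-D3(BJ)/def2-SVP and electronic energy are common to the four reaction energies; right-hand side less left-hand side, taken between the reactant and the product, each at its lowest located minimum: that is either member's reaction energy; lower means more negative or less positive, and a lower member is named only where the two differ by more than 1.0 kcal/mol; the structures of reactants and products were optimised once, in the gas phase, and both media use them.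

In the gas phase the cyclobutyl member shows a reaction energy of -41.9 kcal/mol, the 2-fluorophenyl member one of -36.6 kcal/mol: a difference of 5.3 kcal/mol, and the cyclobutyl member lies lower.

The cyclobutyl member has a reaction energy of -40.9 kcal/mol in a conductor-like polarizable continuum model of toluene, the 2-fluorophenyl member one of -36.1 kcal/mol; the cyclobutyl member's reaction energy is the lower of the two, by 4.8 kcal/mol.

On paper, the 2-fluorophenyl member's reaction forwards and the cyclobutyl member's backwards add up to an exchange, whose energy is the 2-fluorophenyl member's reaction energy less the cyclobutyl member's.

The step from the gas phase to the conductor-like model of toluene changes the reaction energy of the cyclobutyl member by +1.0 kcal/mol and that of the 2-fluorophenyl member by +0.5 kcal/mol; the difference between the two changes by 0.5 kcal/mol, from +5.3 kcal/mol to +4.8 kcal/mol.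

In this class, where 154 pairs of 112 reactions are counted, a pair's difference changes by a median of 0.4 kcal/mol, against 0.8 kcal/mol for a reaction energy alone, both as sizes; in eight pairs out of ten the change is 0.7 kcal/mol or less; a lower member is named in the gas phase in 132 pairs; in the conductor-like model of toluene that member stays lower in 125, gives way in none, and the call is too close in 7; this pair is one of the pairs counted for the class.

Looking ahead to the next pair of this class, take the difference as it stands in the gas phase and use that value in the conductor-like model of toluene: eight pairs out of ten stay within 0.7 kcal/mol; in 125 of the 132 ranked pairs the lower member stays the same; for a single reaction energy the median shift is 0.8 kcal/mol: at least twice a difference's 0.4 kcal/mol; the accuracy of the continuum model is not what these counts test.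

This pair's own difference changes by 0.5 kcal/mol between the two settings, within the rule's 0.7 kcal/mol; the cyclobutyl member stays the lower member, in the gas phase and in the conductor-like model of toluene.

How often such an estimate holds was counted on some computed cases of the class; for further cases it may hold less often.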